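A: The forecaster could see the structures, the bonds that change, the level and the medium, and could see no number of the calculation. The reaction as drawn is `C=[C:3]([O:2]N)/[CH:4]=[C:6](\C)O>>C=[C:3]=[CH:4][C:6](C)(O)[O:2]N`.

B: What can anyone read off that drawing?

A: In the reactant O2 is bonded to C3 and carries the amino group. C3 also holds a methylene end and is joined to C4, and C4 is joined by a double bond to C6, which bears a methyl group and a hydroxyl group. In the product O2 is bonded to C6, so C6 has four single bonds, and C3 stands between two double bonds. C6-O2 forms and C3-O2 breaks. C3-C4 rises to a double bond, while C6-C4 drops to a single bond. At the transition state the reacting atoms form a ring of four atoms.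

B: And what did the forecaster make of those structures?

A: The forecaster reasoned that a concerted shift of one atom across three carbons would be poorly allowed. It argued that the barrier should lie beyond ordinary pericyclic values. The forecaster thought the hydroxyl group would help C6 accept the incoming oxygen.

B: What shape of transition state would go with that?

A: The forecaster pictured O2 midway between the two carbons. It expected both carbon-oxygen distances to be long and roughly balanced, with C6-O2 slightly the longer. The forecaster expected the product to lie somewhat uphill of the reactant, and it concluded that the transition state would be central.

B: Now the calculation. What kind of saddle point does it locate?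

A: The optimised transition state has a single imaginary frequency of 476i cm-1. The path has a single stage.

B: What moves in that mode?

A: C3-O2 makes up 74% of the stretching of the two forming and breaking bonds in the imaginary mode, and C6-O2 makes up 26% of the stretching of the two forming and breaking bonds in the imaginary mode.

B: Take the new bond.

A: For the new bond, the optimised structures have C6-O2 measuring 1.43 Å at the product end of the path and C6-O2 measuring 1.89 Å at the transition state. The forecast of 2.10 Å for C6-O2 came out 0.21 Å too long.

B: And the bond that breaks?

A: There the calculation has C3-O2 measuring 1.37 Å at the reactant end of the path and C3-O2 measuring 1.82 Å at the transition state. The forecast of 2.00 Å for C3-O2 came out 0.18 Å too long.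

B: How high is the climb?

A: What follows is electronic energy at M06-2X/def2-TZVP on geometries from B3LYP-D3(BJ)/def2-SVP in the gas phase wherever nothing else is named, with each barrier counted from the minimum at the reactant end of the path. On the geometries optimised at B3LYP-D3(BJ)/def2-SVP, the saddle point's and those of the minima on both sides, the barrier in electronic energy above the minimum at the reactant end of the path in the gas phase comes to 58.1 kcal/mol at B3LYP-D3(BJ)/def2-SVP, 58.9 kcal/mol at ωB97M-V/def2-TZVP and 62.8 kcal/mol at M06-2X/def2-TZVP. The blind forecast of 42.0 kcal/mol for the barrier in electronic energy above the minimum at the reactant end of the path at M06-2X/def2-TZVP//B3LYP-D3(BJ)/def2-SVP in the gas phase came out 20.8 kcal/mol too low.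

B: What separates the two ends of the path?

A: The calculation adds a reaction energy in electronic energy between the minima at the two ends of the path at M06-2X/def2-TZVP//B3LYP-D3(BJ)/def2-SVP in the gas phase that comes to 13.0 kcal/mol.

B: Now the bonding at the saddle point.

A: By bond order is meant the Wiberg bond order in the IAO basis, by charge the IAO charge, at B3LYP-D3(BJ)/def2-SVP. The two bonds to O2 show a C6-O2 bond order of 0.44 at the transition state and a C3-O2 bond order of 0.47. The carbon chain shows a C6-C4 bond order of 1.13 and a C3-C4 bond order of 1.55.

B: How does that convert into progress along each bond?

A: C6-O2 has covered 48% of the way to its product bond order, and C3-O2 has covered 55% of the way to its product bond order. The two forming and breaking bonds have made 52% of their change in bond order on average. The blind forecast that the transition state would be central holds: this is a central transition state.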